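`CC/[CH:2]=[N+:1](/C)[CH2-:6].COC[N:7]=[CH2:4]`

The single change between the two reactions is the group on C2 of the dipole: an ethyl group in one member, an acetyl group in the other. The ethyl member is drawn `CC/[CH:2]=[N+:1](/C)[CH2-:6].COC[N:7]=[CH2:4]>>CC[C@H:2]1[N:1](C)[CH2:6][N:7](COC)[CH2:4]1` and the acetyl member `C/[N+:1]([CH2-:6])=[CH:2]/[C:9](C)=O.COC[N:7]=[CH2:4]>>COC[N:7]1[CH2:6][N:1](C)[C@H:2]([C:9](C)=O)[CH2:4]1`. The rest of the two structures is identical. In each dipole N1 carries a methyl group and a formal positive charge and is doubly bonded to C2 and singly bonded to C6, while C6 carries the formal negative charge. The partner imine has its double bond between C4 and N7, and N7 bears a methoxymethyl group. Two bonds form, C2-C4 and C6-N7, and N1-C2 and C4-N7 each drop to a single bond, so a five-membered ring closes. The varied group stands directly on an atom that gains a bond, while C6, the other dipole atom that gains a bond, lies beyond N1.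

What does this change do to the barrier? Does its effect stay at C2, or does it also appear at C6 and N7, the atoms of the other new bond? Here the level is ωB97M-V/def2-TZVP//B3LYP-D3(BJ)/def2-SVP in the gas phase, energies are told in electronic energy and a barrier is measured from the separated molecules, save where something else is named. Going from the acetyl member to the ethyl member lowers the barrier in electronic energy above the separated molecules at ωB97M-V/def2-TZVP//B3LYP-D3(BJ)/def2-SVP in the gas phase by 1.6 kcal/mol, from 1.4 kcal/mol to -0.2 kcal/mol.

Now the two transition states. By bond order is meant the Wiberg bond order in the IAO basis, by charge the IAO charge, at B3LYP-D3(BJ)/def2-SVP. The transition state is early in both members, and the shape is endo in both, with the methoxymethyl group on N7 pointing to the side of N1; in the acetyl member the carbonyl group on C2 is s-cis. How far have the two new bonds come in each member? The mean share of their change in bond order that the two forming bonds have made at the transition state of the acetyl member, 33%, is larger than that at the transition state of the ethyl member, 24%. Inside the acetyl member, at the transition state of the acetyl member, C6-N7 is further along than C2-C4. The two members are about the same in the charge on C4 and the synchronicity, all at the transition state.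

Attention then goes to the varied atom itself. What charge does C2 carry at the saddle point? The charge on C2 at the transition state of the acetyl member, -0.23 e, is more negative than that at the transition state of the ethyl member, -0.13 e. The other new bond joins C6 and N7. What charge sits on each of these atoms? The charge on C6 at the transition state of the ethyl member, -0.27 e, is more negative than that at the transition state of the acetyl member, -0.10 e, and the charge on N7 at the transition state of the ethyl member, -0.36 e, is more negative than that at the transition state of the acetyl member, -0.26 e.

Where does each step end? Both products contain the same five-membered ring, with the ethyl or the acetyl group on C2. The reaction energy in electronic energy between the separate, relaxed molecules of the two sides at ωB97M-V/def2-TZVP//B3LYP-D3(BJ)/def2-SVP in the gas phase for the acetyl member, -49.0 kcal/mol, is higher than that for the ethyl member, -64.2 kcal/mol.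

Does the charge on C6 at the transition state go along with the barrier here?

In this pair the lower barrier in electronic energy above the separated molecules at ωB97M-V/def2-TZVP//B3LYP-D3(BJ)/def2-SVP in the gas phase goes with the more negative charge on C6 at the transition state.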